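Bonds to account for in `C[C:7](C)(c1ccccc1F)[C:9](=[O:6])[N-:5][Br:1]>>C[C:7](C)(c1ccccc1F)[N:5]=[C:9]=[O:6].[Br-:1]`: C7-N5 forms, C7-C9 breaks, N5-Br1 breaks. The step drawn here, read from left to right, is a Hofmann rearrangement of an N-haloamide anion to an isocyanate and a halide ion.

Reading the left side carefully: C7 carries no hydrogen. Its four neighbours are two methyl groups, the benzene ring with its fluorine, and C9. C9 is the carbonyl carbon, double-bonded to O6 and single-bonded to N5. N5 holds the formal negative charge and Br1. On the right side, C7 sits on N5, and C9 is bonded to N5 and O6 alone. C9-N5 rises to a double bond. So C7 and its three groups have to move from C9 to N5, and bromide has to leave N5.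

Open points for me: does anything sit between these two ends? How far has each bond come at the saddle point? Where does the charge go as Br1 departs?

The path has a single stage. The reactant end has C7-C9 measuring 1.58 Å at the reactant end of the path and N5-Br1 measuring 1.96 Å. The optimised saddle point, with a single imaginary frequency of 442i cm-1, has lengths of 2.26 Å for C7-N5 and 1.90 Å for C7-C9 and 2.49 Å for N5-Br1 at the transition state. For comparison, the product has C7-N5 measuring 1.46 Å at the product end of the path.

Now the progress of each bond. The bond orders are of Wiberg's kind, in the IAO basis and the charges are IAO charges, at B3LYP-D3(BJ)/ma-def2-SVP (with p functions on hydrogen). The saddle point is central, and on average the three forming and breaking bonds stand at 43% of their change in bond order at the transition state. Bond by bond, C7-N5 has covered 20% of the way to its product bond order, C7-C9 has covered 48% of the way to its product bond order, and N5-Br1 has covered 60% of the way to its product bond order. On sequence, along the path C7-N5 lags behind C7-C9, and along the path N5-Br1 changes before C7-N5. The carbonyl carbon's other two bonds at the saddle point are C9-N5 with a bond order of 1.81 at the transition state and C9-O6 with a bond order of 1.61.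

On the charge, compare Br1 with a charge of -0.10 e at the reactant end of the path with Br1 with a charge of -0.65 e at the transition state. For the atom it departs from, the pair is N5 with a charge of -0.58 e at the reactant end of the path and N5 with a charge of -0.39 e at the transition state.

Last, the energies. Unless something else is named, an energy here is an enthalpy at B3LYP-D3(BJ)/def2-TZVP on geometries from B3LYP-D3(BJ)/ma-def2-SVP (with p functions on hydrogen) in a conductor-like polarizable continuum model of water and a barrier is counted from the minimum at the reactant end of the path; the geometries were optimised in that medium too. How high is the climb? The calculation gives a barrier of 12.3 kcal/mol at B3LYP-D3(BJ)/def2-TZVP//B3LYP-D3(BJ)/ma-def2-SVP (with p functions on hydrogen) in a conductor-like polarizable continuum model of water, in enthalpy, above the minimum at the reactant end of the path. And where does the step end? Its close comes at a reaction energy of -42.9 kcal/mol at B3LYP-D3(BJ)/def2-TZVP//B3LYP-D3(BJ)/ma-def2-SVP (with p functions on hydrogen) in a conductor-like polarizable continuum model of water, in enthalpy, between the minima at the two ends of the path. For steps of this kind the more reliable ωB97M-V/def2-TZVP puts the barrier about 6 kcal/mol higher than B3LYP-D3(BJ)/def2-TZVP does.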